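In `N[C:7](C[CH:3]([OH:1])[CH3:8])=[O:6]>>N[C:7](C[CH:3]=[O:1])([OH:6])[CH3:8]`, the bonds to make are C8-C7 and O6-H1, the bonds to break C3-C8 and O1-H1. Sorted by what happens to the bonds, this step stands with steps that start from one molecule, from two public data sets, recomputed alike, in which likewise a carbon-carbon bond forms, a hydrogen-oxygen bond forms, a carbon-carbon bond breaks, a hydrogen-oxygen bond breaks, a carbon-oxygen single bond becomes a double bond and a carbon-oxygen double bond becomes a single bond. The sorting looks at the changing bonds and at which of them share an atom, at nothing beyond in the molecule; the members hold up to 10 non-hydrogen atoms. Now the drawing itself. The reactant is a hydroxy amide on a chain of four carbons. C8 is the terminal methyl group, bonded to C3. C3 also bears one hydrogen and the hydroxyl group O1-H1, and a methylene group links it to C7. C7 is the amide carbon, with an amino group and a double bond to O6. No atom in either structure carries a formal charge. Read by groups, the methyl group C8 leaves C3 for C7, and H1 leaves O1 for O6. C3-O1 rises to a double bond, and C7-O6 drops to a single bond. The product is an isomer of the reactant, again a chain of four carbons: an aldehyde at C3 and, at C7, one carbon that bears the methyl group, the amino group and the new hydroxyl group O6-H1. At the saddle point the reacting atoms form a ring of six atoms, running O1, H1, O6, C7, C8, C3 and back to O1. On geometries from B3LYP-D3(BJ)/def2-SVP throughout: electronic energies in the gas phase, with barriers from the minimum at the reactant end of the path. From B3LYP-D3(BJ)/def2-SVP to ωB97M-V/def2-TZVP this step's barrier goes from 74.5 kcal/mol to 78.9 kcal/mol: by +4.4 kcal/mol. The 178 steps of its class computed alike show +4.3 kcal/mol in the median for that change, eight of ten between +1.9 kcal/mol and +7.0 kcal/mol: this step lies inside that span. Take the barrier at B3LYP-D3(BJ)/def2-SVP of a next step computed alike and add the median of its class; the barrier at ωB97M-V/def2-TZVP should lie within 2.7 kcal/mol of that: in the class itself that held for eight of ten or more of the steps. Two distances for this step: 4.4 kcal/mol between its barriers at B3LYP-D3(BJ)/def2-SVP and at ωB97M-V/def2-TZVP as they stand, 0.1 kcal/mol once the median is added (78.8 kcal/mol): the latter is within the allowance. This step is itself among the 178 steps counted.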